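Notes to self on a blind forecast and how it compares with the calculation. What the forecaster could see: the two reactants, `C[C:4](=O)[OH:7]` and `C[C:8]#[N:5]`, the single product `C/[C:8](=[N:5]/[OH:7])[C:4](C)=O`, the list of changing bonds, and the method and medium. What it could not see: any number of the calculation, neither a length nor an energy.

Reading the drawn structures myself. In the acid, C4 is the carboxyl carbon and carries a methyl group, a doubly bonded oxygen and the hydroxyl oxygen O7. In the nitrile, C8 carries a methyl group and is triply bonded to N5. In the product, C4 sits next to C8 and the hydroxyl group sits on N5. Three bonds form or break between the two sides: C4-C8 forms, O7-N5 forms, and C4-O7 breaks. The reacting atoms C4, O7, N5 and C8 make a ring of four at the transition state.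

Now the forecaster's reasoning, shortened. The forecaster reasoned that a four-centre transfer of the hydroxyl oxygen would be intrinsically costly, because the ring geometry should force poor orbital overlap. It reasoned that the nitrile nitrogen would be a weak nucleophile toward an oxygen still largely bound to C4. The forecaster thought the two methyl groups could stabilise C4 and C8 a little, but it thought that this would leave the unfavourable picture unchanged. It also expected no thermodynamic pull from the product that could bring the barrier down. From all this the forecaster concluded that the barrier should be high. For the geometry, the forecaster pictured the carbon-oxygen bond as stretched but not yet broken, and it pictured the oxygen-nitrogen bond as comparably partial. With making and breaking expected to be about equally incomplete, the forecaster judged that the transition state should be central.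

Next, the calculation, geometry before energies. The saddle point shows C4-C8 at 1.68 Å and O7-N5 at 1.97 Å and C4-O7 at 1.73 Å at the transition state. A note on terms before going on: by bond order is meant the Wiberg bond order in the IAO basis, by charge the IAO charge, at B3LYP-D3(BJ)/def2-SVP on the data set's geometries. For the new carbon-carbon bond the calculation gives a C4-C8 bond order of 0.65 at the transition state, and for the breaking bond a C4-O7 bond order of 0.55. On the two forming bonds: the bond order of O7-N5 at the transition state, 0.46, is smaller than that of C4-C8, 0.65. The nitrile bond shows a C8-N5 bond order of 2.13 at the transition state. On how far each has changed: C4-C8 stands at 69% of its change in bond order, O7-N5 stands at 44% of its change in bond order, and C4-O7 stands at 50% of its change in bond order. On the average: the three forming and breaking bonds have made 54% of their change in bond order on average. The charges give C4 with a charge of 0.45 e and O7 with a charge of -0.51 e.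

Convention for the energies: what follows is electronic energy at B3LYP-D3/TZVP in the gas phase wherever nothing else is named, with each barrier counted from the separate reactants, each as the data set optimised it on its own. The RGD1 data set reports no path followed from this saddle point at a DFT level; it assigned the saddle point to this reaction with a trained classifier; the energies, at B3LYP-D3/TZVP, are the set's own, and the bond orders and charges are ours, at B3LYP-D3(BJ)/def2-SVP on the set's geometries. For the forward direction the calculation gives an 80.2 kcal/mol barrier in electronic energy at B3LYP-D3/TZVP in the gas phase (above the separate reactants, each as the data set optimised it on its own). Between the two sides it gives a 36.5 kcal/mol reaction energy in electronic energy at B3LYP-D3/TZVP in the gas phase (between the molecules of the two sides, each as the data set optimised it on its own). For the way back it gives a 43.7 kcal/mol reverse barrier in electronic energy at B3LYP-D3/TZVP in the gas phase (above the product as the data set optimised it on its own).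

Item by item. On the barrier: the blind forecast of 58.0 kcal/mol for the barrier in electronic energy at B3LYP-D3/TZVP in the gas phase (above the separate reactants, each as the data set optimised it on its own) came out 22.2 kcal/mol too low. On the oxygen-nitrogen distance: the blind forecast of 1.85 Å for O7-N5 at the transition state came out 0.12 Å too short, which counts as a hit. On the carbon-oxygen distance: the forecast of 1.90 Å for C4-O7 came out 0.17 Å too long. On the position of the transition state: the blind forecast that the transition state would be central holds: this is a central transition state. A second calculation, at the more reliable ωB97M-V/def2-TZVP//B3LYP-D3(BJ)/def2-SVP and with each molecule at its lowest located minimum, gives this step a forward barrier of 91.4 kcal/mol.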